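In `COc1cccc(-[c:1]2[n:2][n:6](C)[c:7](=O)[o:8]2)c1`, the ring carbon C1 bears an aryl ring with a methoxy group meta to the point of attachment, the ring nitrogen N6 bears a methyl group, and the ring carbon C7 bears a carbonyl oxygen. The reaction as drawn is `COc1cccc(-[c:1]2[n:2][n:6](C)[c:7](=O)[o:8]2)c1>>COc1cccc([C:1]#[N+:2][N-:6]C)c1.O=[C:7]=[O:8]`. The step drawn here, read from left to right, is a loss of carbon dioxide from a 1,3,4-oxadiazol-2(3H)-one to a nitrile imine. The reactant is one neutral molecule, built on a five-membered ring of two carbon atoms, two nitrogen atoms and one oxygen atom. Within that ring, C1 is bonded to N2 and O8, N2 to N6, N6 to C7, and C7 to O8. Neither C1 nor C7 carries a hydrogen atom, and C7 has three neighbours, all of them heteroatoms: N6, O8 and the carbonyl oxygen. The product side holds two molecules, `C[N-:6][N+:2]#[C:1]c1cccc(OC)c1` and `O=[C:7]=[O:8]`. Two bonds break, C1-O8 and N6-C7, and they cut the ring into a fragment of three ring atoms, C1, N2 and N6, and a fragment of two ring atoms, C7 and O8. No bond forms between atoms that are unbonded in the reactant. The two-atom fragment, with the carbonyl oxygen, is carbon dioxide, in which C7-O8 is drawn as a double bond. In the open-chain product, C1 has two neighbours, the aryl carbon and N2, and C1-N2 is drawn as a triple bond. N2 carries a formal positive charge, and N6, now bonded to N2 and the methyl carbon, carries a formal negative charge. Reaction energies are differences between the separate, relaxed molecules of the two sides; electronic energies in the gas phase are used throughout; both levels are run on one set of geometries, from B3LYP-D3(BJ)/def2-SVP. From B3LYP/def2-SVP to B3LYP-D3(BJ)/def2-SVP this step's reaction energy goes from 45.9 kcal/mol to 50.2 kcal/mol: a shift of +4.3 kcal/mol. Among the 111 steps counted for this class, the median shift is +4.6 kcal/mol, with eight of ten between +3.9 kcal/mol and +5.1 kcal/mol; this step, one of those counted, lies inside that span. With a further step of this class in hand, add 4.6 kcal/mol to its reaction energy at B3LYP/def2-SVP to estimate the one at B3LYP-D3(BJ)/def2-SVP; 0.7 kcal/mol is the margin, that span's farthest reach from its median; the margin tells how well the one level can stand in for the other in this class, not how accurate either is. This step by the rule: 45.9 kcal/mol plus 4.6 kcal/mol comes to 50.5 kcal/mol, where B3LYP-D3(BJ)/def2-SVP gives 50.2 kcal/mol; the difference, 0.3 kcal/mol, is inside the margin.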